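`CC(C)/[CH:8]=[S+:3]/[O-:5].COC(=O)OC[C:1]#[CH:4]>>COC(=O)OC[C:1]1=[CH:4][C@H:8](C(C)C)[S:3][O:5]1`

`CC(C)/[CH:8]=[S+:3]/[O-:5].CC(=O)OCC[C:1]#[CH:4]>>CC(=O)OCC[C:1]1=[CH:4][C@H:8](C(C)C)[S:3][O:5]1`

Taken from left to right as drawn, the one reaction is a 1,3-dipolar cycloaddition of a sulfine (a thiocarbonyl oxide) to an alkyne and so is the other.

Same in both members: the left-hand side holds the sulfine, with an isopropyl group on C8, a double bond between C8 and S3, a formal positive charge on S3 and a formal negative charge on O5. Beside it stands a terminal alkyne, its triple bond between C1 and C4, with the hydrogen on C4. The right-hand side of each is one molecule, built around a five-membered ring of C1, C4, C8, S3 and O5. Two bonds form: C8-C4 and O5-C1. C8-S3 drops to a single bond, C4-C1 is a ring double bond in place of the triple bond, and the formal charges on S3 and O5 are gone. The changed group hangs on the methylene attached to C1. In the methoxycarbonyloxy member, that methylene carries the methoxycarbonyloxy group, attached through oxygen. In the acetoxymethyl member, it carries the acetoxymethyl group, attached through carbon. On both sides of each reaction the group stands beyond that methylene, one atom removed from C1, and none of C1, C4, C8, S3 or O5 carries it directly.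

Only the level changes; the reaction energies stay electronic and in the gas phase; a reaction energy is, for both members, the difference between the separate, relaxed molecules of the two sides, left-hand side subtracted from right-hand side; structures are not part of the comparison: reactants and products are those optimised at B3LYP-D3(BJ)/def2-SVP for both levels; which member has the lower, that is the more negative, reaction energy is said only for differences above 1.0 kcal/mol.

At B3LYP/def2-SVP the methoxycarbonyloxy member shows a reaction energy of -61.4 kcal/mol, the acetoxymethyl member one of -59.3 kcal/mol; the two differ by 2.1 kcal/mol, with the methoxycarbonyloxy member the lower.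

For the reaction energy at B3LYP-D3(BJ)/def2-SVP the calculation returns -70.5 kcal/mol for the methoxycarbonyloxy member and -69.9 kcal/mol for the acetoxymethyl member: a difference of 0.6 kcal/mol, too close to call.

Subtracting the methoxycarbonyloxy member's reaction energy from the acetoxymethyl member's gives the energy of a formal exchange: the acetoxymethyl member's reaction forwards, the methoxycarbonyloxy member's backwards.

As the level changes, the methoxycarbonyloxy member's reaction energy shifts by -9.1 kcal/mol, the acetoxymethyl member's by -10.6 kcal/mol; with its sign, the difference is +2.1 kcal/mol before and +0.6 kcal/mol after the change, 1.5 kcal/mol apart.

The count for this class covers 566 pairs built from 461 reactions: this change of level shifts a reaction energy by 8.4 kcal/mol and the difference within a pair by 0.7 kcal/mol, median sizes; in eight pairs out of ten the difference changes by at most 1.3 kcal/mol; ranking is possible at B3LYP/def2-SVP for 429 pairs: at B3LYP-D3(BJ)/def2-SVP the ranking comes out the same in 390, opposite in 1, too close to call in 38; this pair was itself counted.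

If the pair is a new one of this class, the difference at B3LYP/def2-SVP is kept as the estimate at B3LYP-D3(BJ)/def2-SVP, with 1.3 kcal/mol either way covering eight cases out of ten; in 390 of the 429 ranked pairs the lower member stays the same; single reaction energies are shifted at least twice as much, 8.4 kcal/mol against 0.7 kcal/mol in the median; agreement between the two settings is counted; the accuracy of either level is a separate matter.

For this pair the rule is off by 1.5 kcal/mol, a miss outside the 1.3 kcal/mol that covers eight pairs in ten; and a ranking is possible at B3LYP/def2-SVP (the methoxycarbonyloxy member lower) but not at B3LYP-D3(BJ)/def2-SVP.

How often such an estimate holds was counted on some computed cases of the class; for further cases it may hold less often.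

A basis as small as def2-SVP describes oxidised sulfur poorly. B3LYP-D3(BJ)/def2-SVP puts the reaction energies too low: on the same geometries ωB97M-V/def2-TZVP gives -56.9 kcal/mol for the methoxycarbonyloxy member and -55.2 kcal/mol for the acetoxymethyl member. By those values the methoxycarbonyloxy member has the lower reaction energy.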